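Drawn step to work through: `CC(C)(c1cc(F)cc(F)c1)[CH:7]=[O+:4][BH3-:8]>>CC(C)(c1cc(F)cc(F)c1)[CH2:7][O:4][BH2:8]`. C7 carries one hydrogen and is bonded to a carbon bearing two methyl groups and a phenyl ring with fluorine at both meta positions; O4 is bonded to C7 and to B8, and B8 carries three hydrogens, H8 among them. As drawn, from left to right, this step is a hydride shift from boron to carbon in the Lewis adduct of a borane and a carbonyl compound. The left side, `[BH3-:8][O+:4]=[CH:7]C(C)(C)c1cc(F)cc(F)c1`, is an aldehyde with its oxygen O4 bonded to a borane: C7-O4 is drawn double, with a formal plus charge on O4 and a formal minus charge on B8. On the right stands `[BH2:8][O:4][CH2:7]C(C)(C)c1cc(F)cc(F)c1`, drawn with no formal charges. H8 passes from B8 to C7: B8-H8 breaks and H8-C7 forms, both in the same step. C7-O4 drops to a single bond. C7 ends up as a methylene carbon, with two hydrogens, O4 and the carbon bearing the methyl groups and the ring as its neighbours. B8 ends up three-coordinate, with two hydrogens and O4 as its neighbours. As its zero a barrier has the reactant at its lowest located minimum; the geometries are those optimised in the gas phase, and a solvent model enters by single-point energies on them; the level is B3LYP-D3(BJ)/def2-SVP throughout, and the kind of energy is electronic. For this step the calculation gives a barrier of 19.4 kcal/mol in a conductor-like polarizable continuum model of acetonitrile and of 20.0 kcal/mol in the SMD (solvation model based on density) continuum model of acetonitrile; that makes a shift of +0.6 kcal/mol. Looking at all 257 counted steps of this class, this change of model moves the barrier by +0.6 kcal/mol in the median; +0.3 kcal/mol to +0.8 kcal/mol covers eight of ten steps; this step is one of the counted; it lies within that span. For a further step that belongs to this class, to get the barrier in the SMD model of acetonitrile, add 0.6 kcal/mol to the one in the conductor-like model of acetonitrile, plus or minus 0.3 kcal/mol (so far does the span reach from its median); the margin is on the shift alone, not on how true either model is. For the step at hand, 19.4 kcal/mol plus 0.6 kcal/mol gives 20.0 kcal/mol, the very value computed in the SMD model of acetonitrile, to the tenth; the barrier in the conductor-like model of acetonitrile, left as it is, lies 0.6 kcal/mol from the value computed in the SMD model of acetonitrile.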